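For the step `C[C@@H]1CN(C([C@@]([OH:6])(C(F)(F)F)C)=O)[C@@H](C)CN1C(=O)C1CCCCC1.C1N(c2cc[n+:8](cc2)[C:2](=O)C(C)C)CCC1.[O-:1]C(C)=O>>CC([C:2](=O)[O:6][C@@](C(N1C[C@H](N(C(C2CCCCC2)=O)C[C@@H]1C)C)=O)(C)C(F)(F)F)C.CC(=O)[OH:1].c1cc(N2CCCC2)cc[n:8]1`, how high does the barrier lie, and how long are C2-N8 and O6-H6 in the transition state?

The substrate carries its hydroxyl group, O6 with H6, on a carbon that also bears a methyl group, a trifluoromethyl group and an amide carbonyl. The amide nitrogen belongs to a six-membered ring with two nitrogens and two methyl groups, and the other ring nitrogen bears a cyclohexanecarbonyl group. In the isobutyryl pyrrolidinopyridinium, C2 is the carbonyl carbon of the isobutyryl group. It is bonded to the ring nitrogen N8, which bears the formal positive charge, and a pyrrolidine ring stands para to N8. The acetate bears the negative charge on O1. Between the two drawn sides, O6-C2 and H6-O1 form, while C2-N8 and O6-H6 break.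

In kind, the step is an acyl transfer from an acyl pyridinium ion to an alcohol, with a carboxylate taking the proton.

The forecaster saw the drawings, the changing bonds, the method and the questions, and no number. The forecaster judged the alcohol a poor nucleophile. It thought the trifluoromethyl group near O6 would make the hydroxyl proton acidic, so acetate could take it readily. The forecaster pictured one transition state with tetrahedral character at C2. The forecaster expected the proton to be roughly shared but nearer O6, because it thought oxygen attack needed alkoxide character. The forecaster expected C2-N8 to be clearly stretched but unbroken, since it thought the neutral pyridine would leave late in the collapse. The forecaster argued that electrostatic assistance from acetate would pull the barrier down, while the weak nucleophile would push it up.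

Energies and coordinates are those of a neural network potential, OrbMol v2. The potential approximates ωB97M-V/def2-TZVPD. A small network taught on like steps at the potential's target DFT level adjusted the electronic energies and left the geometries unchanged. Barriers are counted from the starting minimum, in gas-phase electronic energy; at the reactant end the molecules lie together as one complex.

The energy balance of the step is a 1.1 kcal/mol reaction energy between the two end minima, where the products remain together as one complex. The step has a 14.3 kcal/mol barrier. The blind forecast of 14.0 kcal/mol for the barrier ended up 0.3 kcal/mol too low. Only one starting conformer and arrangement of the partners was followed.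

Now the geometry. GFN2-xTB provided the Wiberg bond orders. The two new bonds appear as O6-C2 with a bond order of 0.33 at the saddle point and H6-O1 with a bond order of 0.70. The two old bonds stand at C2-N8 with a bond order of 0.81 and O6-H6 with a bond order of 0.13.

Next come the lengths. The new carbon-oxygen bond shows an O6-C2 distance of 1.97 Å at the saddle and an O6-C2 distance of 1.38 Å at the end of the path. The new oxygen-hydrogen bond has H6-O1 of length 1.03 Å at the saddle and an H6-O1 distance of 0.98 Å at the product end.

The carbon-nitrogen bond shows a C2-N8 distance of 1.46 Å at the path's start and a C2-N8 distance of 1.53 Å at the transition state. For this bond, the guess of 1.75 Å for C2-N8 was 0.22 Å too long.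

The hydroxyl bond comes with O6-H6 of length 1.01 Å at the reactant end and an O6-H6 distance of 1.53 Å in the transition state. The forecast of 1.22 Å for O6-H6 turned out 0.31 Å too short. The electronic energies hold no zero-point energy, and a hydrogen moves in this step. At the end of this path the pyridine has left the carbon; a shallow tetrahedral adduct on the way is not ruled out at the reference level.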